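What sits on the reacting atoms as drawn? In `[CH:3]#[N+:1][NH-:4]` three atoms form a chain, C3, N1 and N4. C3 carries one hydrogen and a triple bond to N1, N1 bears the positive charge, and N4 bears the negative charge and one hydrogen. In `C[C:8]#[C:5]c1ccc(Br)cc1` the triple bond joins C8 and C5. C8 bears a methyl group, and C5 bears a bromophenyl ring with the bromine para to C5. The two ends of each molecule differ, so the two can meet in two ways.

Which end meets which? Path 1 is drawn as `[CH:3]#[N+:1][NH-:4].C[C:8]#[C:5]c1ccc(Br)cc1>>C[c:8]1[cH:3][n:1][nH:4][c:5]1-c1ccc(Br)cc1`. There C3-C8 and N4-C5 form. In its product the methyl carbon C8 is bonded to C3, and the aryl carbon C5 is bonded to N4. Path 2 is drawn as `[CH:3]#[N+:1][NH-:4].C[C:8]#[C:5]c1ccc(Br)cc1>>C[c:8]1[nH:4][n:1][cH:3][c:5]1-c1ccc(Br)cc1`. There C3-C5 and N4-C8 form. In its product the aryl carbon C5 is bonded to C3, and the methyl carbon C8 is bonded to N4. Either drawn product has a ring of five atoms.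

Can the structures alone choose between these pairings? The forecaster reasoned that the highest occupied orbital of the dipole would be largest on C3. It reasoned that the aryl ring would push the largest acceptor coefficient of the alkyne onto C8. The forecaster argued that this should pair C3 with C8 and leave N4 to close onto C5. It thought that the leading carbon end should approach the methyl carbon and avoid the carbon carrying the ring. The forecaster expected that path 1 would have the lower barrier.

What follows is electronic energy at ωB97M-V/def2-TZVP on geometries from B3LYP-D3(BJ)/def2-SVP in the gas phase, with each barrier counted from the complex of the two partners, wherever nothing else is named. The blind forecast that path 1 would have the lower barrier does not hold: the barrier in electronic energy above the complex of the two partners at ωB97M-V/def2-TZVP//B3LYP-D3(BJ)/def2-SVP in the gas phase on path 1, 15.2 kcal/mol, and that on path 2, 15.3 kcal/mol, are about the same.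

What do the two transition states look like? On each path the reacting atoms form a ring of five atoms at the transition state. How long are the forming bonds? Path 1 shows 2.30 Å for C3-C8 and 2.48 Å for N4-C5 at the transition state of path 1. Path 2 shows 2.31 Å for C3-C5 and 2.42 Å for N4-C8 at the transition state of path 2.

A distance leaves a further question open, and a second measure is wanted. The bond orders are of Wiberg's kind, in the IAO basis, at B3LYP-D3(BJ)/def2-SVP. With that measure, C3-C8 has made 18% of its change in bond order at the transition state of path 1, and N4-C5 has made 14% of its change in bond order. Path 2 comes next: C3-C5 has made 18% of its change in bond order at the transition state of path 2, and N4-C8 has made 15% of its change in bond order.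

Does one new bond run in front of the other on either path? At the transition state of path 1, C3-C8 and N4-C5 are about equally far along, and at the transition state of path 2, C3-C5 and N4-C8 are about equally far along. Where do these saddle points stand on the way from the complex to the product? The transition state is early in both paths.

How wide is the gap between the barriers, then? The barrier in electronic energy above the complex of the two partners at ωB97M-V/def2-TZVP//B3LYP-D3(BJ)/def2-SVP in the gas phase of path 2 and that of path 1 lie 0.1 kcal/mol apart, which counts as about the same. Can a name be put on one path? Path 1 and path 2 lie too close to name a winner.

What of the far ends of the two paths? The calculation has a reaction energy on path 1 of -103.6 kcal/mol in electronic energy between the minima at the two ends of the path at ωB97M-V/def2-TZVP//B3LYP-D3(BJ)/def2-SVP in the gas phase. Beside it stands a reaction energy on path 2 of -104.6 kcal/mol in electronic energy between the minima at the two ends of the path at ωB97M-V/def2-TZVP//B3LYP-D3(BJ)/def2-SVP in the gas phase.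

One last question remains: what do the barriers look like with the method that built the geometries? Path 1 has a barrier of 14.2 kcal/mol in electronic energy above the complex of the two partners at B3LYP-D3(BJ)/def2-SVP in the gas phase on path 1. Path 2 has a barrier of 14.6 kcal/mol in electronic energy above the complex of the two partners at B3LYP-D3(BJ)/def2-SVP in the gas phase on path 2.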